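`CC(=O)[CH:3]=[N+:1]=[N-:9].O=C(C(F)(F)F)[C:6]1=[CH:8]CCC1`

What happens to the atoms when these two molecules meet, and how high is the climb?

Start with the ring of five atoms in which the bonds change: C3, N1, N9, C8 and C6. The reaction as drawn is `CC(=O)[CH:3]=[N+:1]=[N-:9].O=C(C(F)(F)F)[C:6]1=[CH:8]CCC1>>CC(=O)[C@@H:3]1[N:1]=[N:9][C@@H:8]2CCC[C@:6]12C(=O)C(F)(F)F`. On the left, C3 carries a hydrogen and an acetyl group and is doubly bonded to N1, which is doubly bonded to the terminal N9. N1 bears the formal positive charge and N9 the formal negative one. In the other molecule, C6 and C8 are joined by the double bond of a five-membered carbon ring. C6 also carries the trifluoroacetyl group and C8 a hydrogen, while the remaining three members of that carbon ring are methylene groups. C3 and N9 are the ends of a three-atom chain and C6 and C8 the ends of a double bond, so the ring closes from three atoms and two.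

Two bonds form, C3-C6 and N9-C8. C3-N1 drops to a single bond, and C6-C8 drops to a single bond. On the right, N1 and N9 stand in a new five-membered ring with a double bond between them, and their formal charges are gone. That ring and the carbon ring share C6 and C8. C3 keeps its hydrogen and acetyl group, C6 its trifluoroacetyl group and C8 its hydrogen.

The step drawn here, read from left to right, is a 1,3-dipolar cycloaddition of a diazo compound to an alkene.

For the energies that come next, the level is B3LYP-D3(BJ)/def2-SVP in the gas phase, the energies are given in electronic energy and a barrier is counted from the complex of the two partners, unless something else is named. For the bonds, bond orders are Wiberg bond orders in the IAO basis.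

Now look at C3 and C6, and at N9 and C8, the pairs that are to be joined. The point at 23% of the stretch of the path in which the bonds change has an electronic energy at B3LYP-D3(BJ)/def2-SVP in the gas phase of 16.0 kcal/mol above the complex of the two partners, with 2.58 Å for C3-C6 (bond order 0.10), 2.21 Å for N9-C8 (0.20).

How high is the barrier? It comes out as a 21.7 kcal/mol barrier at B3LYP-D3(BJ)/def2-SVP in the gas phase, in electronic energy, above the complex of the two partners, with a 23.9 kcal/mol barrier at ωB97M-V/def2-TZVP//B3LYP-D3(BJ)/def2-SVP in the gas phase, in electronic energy, above the complex of the two partners beside it.

Where does the transition state lie? The transition state is reached at 47% of the stretch of the path in which the bonds change. At the transition state the two forming bonds stand, on average, at 41% of their change in bond order; under 40% counts as early and over 60% as late, so it is central; the per cent of the stretch measures something else, the place on the way. The path runs in one stage.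

Beyond the transition state, return to the pairs C3 with C6 and N9 with C8. The point at 98% of the stretch of the path in which the bonds change has an electronic energy at B3LYP-D3(BJ)/def2-SVP in the gas phase of 2.9 kcal/mol below the complex of the two partners, with 1.72 Å for C3-C6 (bond order 0.83), 1.51 Å for N9-C8 (0.96). The point at 98% of that stretch is not the path's end: its energy stands 5.3 kcal/mol above the minimum at the product end of the path. The calculation gives a -8.2 kcal/mol reaction energy at B3LYP-D3(BJ)/def2-SVP in the gas phase, in electronic energy, between the minima at the two ends of the path. This step's reaction energy is better taken from ωB97M-V/def2-TZVP, which on the same geometries gives -16.8 kcal/mol.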